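`COc1ccccc1[C:2]1=[C:4](C#N)[C@H:1]2O[C@@H:8]1[CH:7]=[CH:9]2>>COc1ccccc1[C:2]#[C:4]C#N.o1[cH:1][cH:9][cH:7][cH:8]1`

`C[Si](C)(C)[C:2]1=[C:4](C#N)[C@H:1]2O[C@@H:8]1[CH:7]=[CH:9]2>>C[Si](C)(C)[C:2]#[C:4]C#N.o1[cH:1][cH:9][cH:7][cH:8]1`

The two reactions drawn here belong to one class: read from left to right, each is a retro-Diels-Alder loss of an alkyne from a 7-oxanorbornadiene to a furan.

Both reactions start from the same bicyclic frame and break it apart at the same places. The frame is a six-membered carbon ring, running C1, C4, C2, C8, C7, C9, with an oxygen bridge between C1 and C8. The ring holds two carbon-carbon double bonds, C2-C4 and C9-C7, and a cyano group sits on C4 in both molecules.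

Two bonds break: C1-C4 and C8-C2. No new bond forms between atoms that were not already joined. C2 and C4 leave as a unit, and C2-C4 rises to a triple bond. In the piece left behind, C1-C9 rises to a double bond, C7-C8 rises to a double bond, and C9-C7 drops to a single bond. The oxygen stays on C1 and C8, which gives a five-membered ring.

The one group that changes sits on C2, an atom that loses a bond in the reaction. The 2-methoxyphenyl member has a benzene ring there, attached through a ring carbon, with a methoxy group on the neighbouring ring carbon. The trimethylsilyl member has a silicon there, attached directly to C2 and carrying three methyl groups.

Both reactions give furan. The other product of each is an alkyne with the cyano group on C4 and the member's own group on C2.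

No structure is optimised anew for the other kind of energy: geometries and harmonic frequencies are those of B3LYP-D3(BJ)/def2-SVP; gaps of 1.0 kcal/mol or less are left uncalled; the level and the medium stay the same throughout: B3LYP-D3(BJ)/def2-SVP, in the gas phase; either member's barrier starts from the reactant at its lowest located minimum; a free energy here means 298.15 K and an ideal gas at 1 atm for every molecule.

In electronic energy, the 2-methoxyphenyl member has a barrier of 33.4 kcal/mol and the trimethylsilyl member one of 26.6 kcal/mol, a gap of 6.8 kcal/mol with the trimethylsilyl member as the lower.

In free energy the barrier is 30.1 kcal/mol for the 2-methoxyphenyl member and 23.7 kcal/mol for the trimethylsilyl member; the gap is 6.4 kcal/mol, and the lower barrier is the trimethylsilyl member's.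

From electronic energy to free energy the 2-methoxyphenyl member's barrier moves by -3.3 kcal/mol and the trimethylsilyl member's by -2.9 kcal/mol: the gap (the trimethylsilyl member's barrier less the 2-methoxyphenyl member's) goes from -6.8 kcal/mol to -6.4 kcal/mol and so moves by 0.4 kcal/mol.

Among 202 counted pairs that 157 reactions of the class form, the median size of a barrier's move is 3.7 kcal/mol, that of a gap's move 0.2 kcal/mol; 0.5 kcal/mol or less is the move of eight gaps in ten; the order that is called in electronic energy, in 95 pairs, stands in free energy in 82, is turned round in none and is too close to call in 13; this pair is one of those counted.

As for a further pair of this class, carry the gap over from electronic energy to free energy unchanged and allow 0.5 kcal/mol, which covers eight cases of ten; the barriers themselves move at least twice as far: 3.7 kcal/mol in the median against 0.2 kcal/mol; how true the harmonic treatment is lies outside these numbers.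

Worked on this pair: a move of 0.4 kcal/mol, within the allowance of 0.5 kcal/mol; the trimethylsilyl member has the lower barrier in electronic energy and in free energy alike: the order holds.

How often such an estimate holds was counted on some computed cases of the class; for further cases it may hold less often.

Outside that comparison, on the same geometries, the more reliable ωB97M-V/def2-TZVP gives electronic barriers of 40.5 kcal/mol for the 2-methoxyphenyl member and 32.9 kcal/mol for the trimethylsilyl member.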